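Put yourself where the forecaster stood. It could see the structures, the bonds that change, the level, the medium and what was asked, and it could see no number of the calculation. You start from the same view: `C[S:9](C)=O.N#Cc1cccc([C:2](=[O:4])[O:6][OH:7])c1>>C[S:9](C)(=O)=[O:7].N#Cc1cccc([C:2]([OH:4])=[O:6])c1`. As drawn, from left to right, this step is an oxidation of a sulfoxide to a sulfone by a peracid. Partner A is `C[S:9](C)=O`, which bears S9, and partner B is `N#Cc1cccc([C:2](=[O:4])[O:6][OH:7])c1`, which bears H7, C2, O4, O6 and O7.

What can you read off the drawing? Partner A has a sulfur with two methyl groups and one oxygen. Partner B has a benzene ring with a cyano group meta to the carbon that bears C2. C2 carries O4 by a double bond and O6 by a single bond, and O6 continues to O7, which carries H7. Which bonds must change? S9-O7 forms and H7-O4 forms, while O7-H7 breaks and O7-O6 breaks. In the acid that remains, C2-O4 drops to a single bond and O6-C2 rises to a double bond.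

How did the forecaster reason from there? The forecaster reasoned that S9 would attack O7 with its lone pair along the axis of O7-O6. It reasoned that H7 would shift to O4 in the same motion. The forecaster argued that a sulfoxide sulfur should be a weaker nucleophile than a sulfide sulfur. It reasoned that the cyano group would pull electron density from the carboxyl system, which should make the departing fragment a better leaving group. The forecaster guessed one figure for the barrier above the complex. The forecaster expected O7-O6 to be stretched but unbroken at the transition state. It expected S9-O7 to be still long there. The forecaster judged that both changes would stand midway and that H7 would lie between the two oxygens. The forecaster concluded that the transition state would be central.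

Now open the calculation, and begin with the peroxide bond. It starts out with an O7-O6 distance of 1.42 Å at the reactant end of the path. At the top of the climb you find an O7-O6 distance of 1.78 Å at the transition state. The forecast of 1.88 Å for O7-O6 is 0.10 Å longer than the calculated value and counts as a hit.

What about the new bond on sulfur? It finishes with an S9-O7 distance of 1.49 Å at the product end of the path. Go back to the top of the climb and you find an S9-O7 distance of 2.14 Å at the transition state. The forecast of 2.05 Å for S9-O7 is 0.09 Å shorter than the calculated value and counts as a hit.

And the hydrogen, where does it stand? H7 starts out on O7 with an O7-H7 distance of 0.99 Å at the reactant end of the path, and on O4 it finishes with an H7-O4 distance of 1.00 Å at the product end of the path. Back at the top of the climb, O7-H7 at the transition state, 1.00 Å, is shorter than H7-O4, 1.70 Å. The guess that H7 would lie between the two oxygens does not hold: it still sits on O7.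

Lengths alone leave a question open, so one definition comes in here. By bond order is meant the Wiberg bond order in the IAO basis, by charge the IAO charge, at B3LYP-D3(BJ)/def2-SVP. Of the two new bonds, the bond order of S9-O7 at the transition state, 0.32, is larger than that of H7-O4, 0.13. Of the two old bonds on O7, the bond order of O7-O6 at the transition state, 0.53, is smaller than that of O7-H7, 0.73. Around C2 you read a bond order of 1.60 for C2-O4 at the transition state and a bond order of 1.27 for O6-C2.

How far has each bond come? O7-O6 stands at 45% of its change in bond order, and S9-O7 stands at 29% of its change in bond order. H7-O4 stands at 11% of its change in bond order, and O7-H7 stands at 4% of its change in bond order. On average the four forming and breaking bonds stand at 22% of their change in bond order, alongside a synchronicity of 0.56 at the transition state. The blind forecast that the transition state would be central does not hold: the transition state is early.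

What of the sequence along the path? The path has a single stage. Along the path S9-O7 lags behind O7-O6, and along the path H7-O4 and O7-H7 change together.

Take the frontier orbitals next. On one side you have the HOMO of partner A at -6.1 eV at B3LYP-D3(BJ)/def2-SVP and the LUMO of partner A at 1.1 eV at B3LYP-D3(BJ)/def2-SVP. On the other you have the HOMO of partner B at -7.9 eV at B3LYP-D3(BJ)/def2-SVP and the LUMO of partner B at -2.5 eV at B3LYP-D3(BJ)/def2-SVP. The gap from the HOMO of partner A to the LUMO of partner B at B3LYP-D3(BJ)/def2-SVP, 3.6 eV, is smaller than the gap from the HOMO of partner B to the LUMO of partner A at B3LYP-D3(BJ)/def2-SVP, 9.0 eV. And the charge? Partner A has given up 0.41 e of charge at the transition state, and partner B has taken up 0.41 e of charge at the transition state.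

What does it cost to bring the partners to this geometry? You need the convention for energies here. Unless something else is named, an energy here is an electronic energy at B3LYP-D3(BJ)/def2-TZVP on geometries from B3LYP-D3(BJ)/def2-SVP in the gas phase, and a barrier is counted from the complex of the two partners. The electronic distortion energy of partner B at B3LYP-D3(BJ)/def2-SVP in the gas phase, 21.3 kcal/mol, is larger than that of partner A, 1.6 kcal/mol. The 1.6 kcal/mol of electronic energy to distort partner A, the 21.3 kcal/mol of electronic energy to distort partner B and the electronic interaction energy of -19.2 kcal/mol between them add up to the barrier of 3.7 kcal/mol in electronic energy above the separated molecules at B3LYP-D3(BJ)/def2-SVP in the gas phase.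

For the whole step, the calculation arrives at a -81.2 kcal/mol reaction energy in electronic energy between the minima at the two ends of the path at B3LYP-D3(BJ)/def2-TZVP//B3LYP-D3(BJ)/def2-SVP in the gas phase. And the height you came for, the climb from the complex? It comes out as a barrier of 8.7 kcal/mol in electronic energy above the complex of the two partners at B3LYP-D3(BJ)/def2-TZVP//B3LYP-D3(BJ)/def2-SVP in the gas phase. The blind forecast of 14.0 kcal/mol for the barrier in electronic energy above the complex of the two partners at B3LYP-D3(BJ)/def2-TZVP//B3LYP-D3(BJ)/def2-SVP in the gas phase lies 5.3 kcal/mol over the calculated value.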